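The groups on the reacting atoms can be read straight from the step as drawn, `C/[N:7]=[N+:2](\C)[N-:8]C(=O)C(F)(F)F.CC(=O)O[CH:5]=[CH2:4]>>CC(=O)O[C@H:5]1[N:8](C(=O)C(F)(F)F)[N:2](C)[N:7](C)[CH2:4]1`. The step drawn here, read from left to right, is a 1,3-dipolar cycloaddition of an azimine to an alkene.

The azimine `C/[N:7]=[N+:2](\C)[N-:8]C(=O)C(F)(F)F` is an open chain of three nitrogen atoms, N7, N2 and N8, with N2 in the middle. N7, at one terminus, bears a methyl group and is joined to N2 by a double bond. N2 bears a second methyl group and the formal positive charge. N8, at the other terminus, is joined to N2 by a single bond, holds the formal negative charge and bears a trifluoroacetyl group, attached through its carbonyl carbon. The two ends of the chain thus differ: a methyl group at N7, an acyl group at N8.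

The alkene `[CH2:4]=[CH:5]OC(C)=O` is vinyl acetate, and its two carbons are also unlike. C5 bears the oxygen of the acetate group and one hydrogen, while C4 is a methylene end with two hydrogens.

Two bonds form in this step. N7-C4 joins the methyl-bearing end of the chain to the methylene end of the alkene, and N8-C5 joins the acylated end to the carbon that holds the acetate oxygen. N7-N2 drops to a single bond, and C4-C5 drops to a single bond.

In the product `CC(=O)O[C@@H:5]1[CH2:4][N:7](C)[N:2](C)[N:8]1C(=O)C(F)(F)F`, a five-membered ring of three nitrogen atoms and two carbon atoms is new, and the formal charges are gone. C4 is now a ring methylene, and C5 is a stereocentre bearing the acetate oxygen and one hydrogen. The saddle point of this step has the exo shape.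

Electronic energies in the gas phase, barriers from the separated molecules; both levels on geometries from B3LYP-D3(BJ)/def2-SVP. This step's barrier reads 16.1 kcal/mol at M06-2X/def2-TZVP and 15.5 kcal/mol at ωB97M-V/def2-TZVP, a move by -0.6 kcal/mol. The class's own record, 162 steps computed alike: a median move of -0.6 kcal/mol, eight of ten from -1.4 kcal/mol to +0.2 kcal/mol: this step lies inside that span. For a next step of this class computed alike: add the class's median to the barrier at M06-2X/def2-TZVP and allow for 0.8 kcal/mol: in eight of ten or more of these steps the sum lay that near the barrier at ωB97M-V/def2-TZVP. On this step itself 16.1 kcal/mol with the median added gives 15.5 kcal/mol, 0.0 kcal/mol from the 15.5 kcal/mol at ωB97M-V/def2-TZVP: within that allowance; without the median added the miss is 0.6 kcal/mol; this step is one of the 162 steps counted.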